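In `CCC(=O)[N-:4][N+:6](C)=[CH2:3].CO[CH:5]=[CH2:9]>>CCC(=O)[N:4]1[N:6](C)[CH2:3][CH2:9][C@H:5]1OC`, the bonds C3-C9 and N4-C5 form, while C3-N6 and C9-C5 each drop to a single bond. As drawn, from left to right, this step is a 1,3-dipolar cycloaddition of an azomethine imine to an alkene. The azomethine imine `[CH2:3]=[N+:6](C)[N-:4]C(=O)CC` has two bonded nitrogens, with a formal negative charge on N4 and a formal positive charge on N6. N4 carries a propanoyl group through its carbonyl carbon. N6 carries a methyl group and is double-bonded to C3, a methylene carbon. The alkene `[CH2:9]=[CH:5]OC` is methyl vinyl ether: C9 is its methylene end, and C5 carries one hydrogen and the methoxy group, attached through oxygen. The product `CCC(=O)[N:4]1[C@H:5](OC)[CH2:9][CH2:3][N:6]1C` is a saturated ring of five atoms with two adjacent nitrogens, and it carries no formal charges. In this product, C3 and C9 are two linked methylene carbons, with C3 bonded to N6 and C9 bonded to C5. C5 is a stereocentre, drawn with one defined configuration, and its four substituents are N4, C9, the methoxy oxygen and hydrogen. One set of geometries, optimised at B3LYP-D3(BJ)/def2-SVP, serves both levels; by reaction energy is meant the difference between the separate, relaxed molecules of the two sides; the comparison is of electronic energies in the gas phase. At B3LYP-D3(BJ)/def2-SVP this step's reaction energy is -49.4 kcal/mol; at ωB97M-V/def2-TZVP it is -51.9 kcal/mol; the shift is -2.5 kcal/mol. Over 494 counted steps of this class, shifts run from -2.9 kcal/mol to -0.6 kcal/mol in eight cases of ten, with a median of -2.0 kcal/mol; among those counted, this step lies inside that span. With a further step of this class in hand, its reaction energy at B3LYP-D3(BJ)/def2-SVP less 2.0 kcal/mol stands for the one at ωB97M-V/def2-TZVP, with a margin of 1.4 kcal/mol (how far that span reaches from its median); that margin is on the change of level alone; 1.4 kcal/mol of margin on a median of 2.0 kcal/mol is more than half: what carries to a further step is the direction of the shift more than its size. On this step: -49.4 kcal/mol less 2.0 kcal/mol gives -51.4 kcal/mol; the calculation at ωB97M-V/def2-TZVP has -51.9 kcal/mol, 0.5 kcal/mol away, inside the margin; without the median shift the two values lie 2.5 kcal/mol apart.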